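The case begins with two small partners, and the groups on their reacting atoms can be read directly from the drawings. In `[CH:6]#[N+:1][CH2-:9]`, C6 carries one hydrogen and is triple-bonded to N1, which bears the formal positive charge. N1 is joined to the methylene end C9, which bears the formal negative charge. In the alkyne `C[C:5]#[C:3]c1cccnc1`, C5 carries a methyl group and C3 carries a pyridine ring. These are the only substituents on the alkyne, while C6 and C9 carry hydrogen alone. The pyridine nitrogen takes part in neither new bond.

Each end of the three-atom partner can reach either alkyne carbon, so two pairings are open. Path 1 is drawn as `[CH:6]#[N+:1][CH2-:9].C[C:5]#[C:3]c1cccnc1>>C[C:5]1=[C:3](c2cccnc2)[CH2:9][N:1]=[CH:6]1`: C6-C5 forms and C9-C3 forms. Path 2 is drawn as `[CH:6]#[N+:1][CH2-:9].C[C:5]#[C:3]c1cccnc1>>C[C:5]1=[C:3](c2cccnc2)[CH:6]=[N:1][CH2:9]1`: C6-C3 forms and C9-C5 forms. Each product is a five-membered ring containing one nitrogen. On path 1 the carbon with the pyridine ring ends up bonded to the methylene carbon, and on path 2 it ends up bonded to the carbon that began with the triple bond to nitrogen. C5-C3 is drawn triple in the alkyne and double in each product, and N1-C6 likewise goes from triple to double.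

How far has each path come at its transition state? How high is each barrier, and what differs between the two saddle points? For the progress of the bonds and for the atomic charges, bond orders are Wiberg bond orders in the IAO basis and charges are IAO charges, at B3LYP-D3(BJ)/def2-SVP. The calculation finds that the transition state is early in both paths. On the timing of the new bonds, at the transition state of path 1, C6-C5 and C9-C3 are about equally far along.

Now the heights of the two saddle points. For these, energies are given in electronic energy at ωB97M-V/def2-TZVP//B3LYP-D3(BJ)/def2-SVP in the gas phase, unless something else is named, and a barrier is counted from the separated molecules. In the calculation, from path 2 to path 1 the barrier in electronic energy above the separated molecules at ωB97M-V/def2-TZVP//B3LYP-D3(BJ)/def2-SVP in the gas phase goes down by 1.2 kcal/mol, from 11.7 kcal/mol to 10.5 kcal/mol. With both barriers in place, path 1 is favoured over path 2, of the paths computed.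

What distinguishes the two transition states? The two paths are about the same in the mean share of their change in bond order that the two forming bonds have made, the charge on C6 and the synchronicity, all at the transition state. The contrast lies instead in the atoms being paired, where C9 meets C3 on path 1 and C5 on path 2. The saddle point of path 1 shows C9 with a charge of -0.21 e at the transition state of path 1, C5 with a charge of -0.02 e and C3 with a charge of -0.11 e. That of path 2 shows C9 with a charge of -0.23 e at the transition state of path 2, C3 with a charge of -0.07 e and C5 with a charge of -0.06 e.

Do the two rings differ in reaction energy? The reaction energy in electronic energy between the separate, relaxed molecules of the two sides at ωB97M-V/def2-TZVP//B3LYP-D3(BJ)/def2-SVP in the gas phase on path 2, -93.1 kcal/mol, and that on path 1, -93.0 kcal/mol, are about the same. Finally, the barriers can be read at the level used for the geometries, and there the barrier in electronic energy above the separated molecules at B3LYP-D3(BJ)/def2-SVP in the gas phase on path 2, 9.3 kcal/mol, is higher than that on path 1, 7.7 kcal/mol.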